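`CC[C:7](/[CH:2]=[CH:5]\[CH:9]=[CH2:8])=[CH2:1]>>CC[C:7]1=[CH:2][CH:5]=[CH:9][CH2:8][CH2:1]1`

`FC(F)(F)[C:7](/[CH:2]=[CH:5]\[CH:9]=[CH2:8])=[CH2:1]>>FC(F)(F)[C:7]1=[CH:2][CH:5]=[CH:9][CH2:8][CH2:1]1`

As drawn, from left to right, either reaction is a 6 pi electrocyclic ring closure.

Same skeleton in the ethyl member and the trifluoromethyl member: an open chain of six carbons, running C1, C7, C2, C5, C9, C8, with double bonds drawn at C7-C1, C2-C5 and C9-C8. Each molecule is a hexatriene, and its middle double bond is drawn cis. The two chain ends, C1 and C8, are methylene carbons. The one new bond is C8-C1, which closes the chain into a ring, and no bond breaks outright. Around the ring the drawing shifts: C7-C1, C5-C2 and C8-C9 drop to a single bond, while C2-C7 and C9-C5 rise to a double bond. The one thing changed is the group on C7: an ethyl group in the ethyl member, a trifluoromethyl group in the trifluoromethyl member. C7 is an inner atom of the chain, bonded directly to C1, so the group sits next to one end of the new bond. Both products are cyclohexadienes, six-membered carbon rings. In each, the group stays on C7, the ring double bonds are C2-C7 and C9-C5, and C1 and C8 are ring methylene carbons joined to each other.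

A gap is called only where it is larger than 1.0 kcal/mol; the energies at both levels rest on the geometries optimised at B3LYP-D3(BJ)/def2-SVP; the numbers compared are electronic energies in the gas phase; a barrier means, for both members, the height above the reactant at its lowest located minimum. For the ethyl member the barrier at M06-2X/def2-TZVP is 28.6 kcal/mol, for the trifluoromethyl member it is 25.9 kcal/mol; the gap is 2.7 kcal/mol, and the lower barrier is the trifluoromethyl member's. The ethyl member's barrier stands at 28.1 kcal/mol and the trifluoromethyl member's at 25.5 kcal/mol at ωB97M-V/def2-TZVP: the two lie 2.6 kcal/mol apart, and the trifluoromethyl member has the lower barrier. With the change of level the ethyl member's barrier moves by -0.5 kcal/mol and the trifluoromethyl member's by -0.4 kcal/mol: the gap (the trifluoromethyl member's barrier less the ethyl member's) goes from -2.7 kcal/mol to -2.6 kcal/mol and so moves by 0.1 kcal/mol. Across 108 counted pairs of 88 reactions in this class, a single barrier moves by a median of 0.2 kcal/mol, the gap of a pair by a median of 0.3 kcal/mol, signs left aside; eight of ten gaps stay within 0.4 kcal/mol; counted over the 64 pairs whose gap is called at M06-2X/def2-TZVP: the same order at ωB97M-V/def2-TZVP in 50, the other order in none, too close to call in 14; this pair is among those counted. When a further pair of the class is taken up, carry the gap over from M06-2X/def2-TZVP to ωB97M-V/def2-TZVP unchanged and allow 0.4 kcal/mol, which covers eight cases of ten; the barriers themselves move no further in this class: 0.2 kcal/mol in the median against 0.3 kcal/mol; these numbers leave aside how near either level comes to the truth. For this pair the gap's move is 0.1 kcal/mol: within the 0.4 kcal/mol that covers eight cases of ten; and the order stands: the lower barrier is the trifluoromethyl member's at M06-2X/def2-TZVP and at ωB97M-V/def2-TZVP.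

How often such an estimate holds was counted on some computed cases of the class; for further cases it may hold less often.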